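Start at the reactant end of the path, with the two partners as drawn: `C/[C:7](C(=O)C(F)(F)F)=[S+:9]\[O-:6].C[C:5]#[C:1]C=O>>C[C@@:7]1(C(=O)C(F)(F)F)[S:9][O:6][C:5](C)=[C:1]1C=O`. As drawn, from left to right, this step is a 1,3-dipolar cycloaddition of a sulfine (a thiocarbonyl oxide) to an alkyne. This sulfine has two forms, and this step starts from the one with the larger group on carbon across from the oxygen; its barrier and reaction energy count from that form alone.

Now read the structures with me. Take `C/[C:7](=[S+:9]\[O-:6])C(=O)C(F)(F)F`. What sits on C7? You find a methyl group and a carbonyl group that carries a trifluoromethyl group, and a double bond joins C7 to S9. And S9? It is drawn as the positive centre, and it holds O6, drawn as the negative end. Now take `C[C:5]#[C:1]C=O`. Here a triple bond joins C5 and C1; C5 carries a methyl group and C1 carries an aldehyde group.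

Which new bonds must you make? Look at `C[C:5]1=[C:1](C=O)[C@:7](C)(C(=O)C(F)(F)F)[S:9][O:6]1` and you see two: C7-C1 and O6-C5 form. Count round its ring, C7, S9, O6, C5, C1, and you get five atoms. C7-S9 is drawn double on the left of the arrow and single on the right. C1-C5 is drawn triple on the left and double on the right.

That much you can read off the drawings; for the rest you need the calculation, and two conventions come with it. What follows is electronic energy at B3LYP-D3(BJ)/def2-SVP in the gas phase, with each barrier counted from the complex of the two partners, wherever nothing else is named. Also, by bond order is meant the Wiberg bond order in the IAO basis.

Where does the transition state lie, and how far apart do C7 and C1 stand there, and O6 and C5? 39% into the stretch of the path in which the bonds change, the electronic energy at B3LYP-D3(BJ)/def2-SVP in the gas phase stands at 22.1 kcal/mol above the complex of the two partners; C7-C1 is 2.15 Å long (bond order 0.36), O6-C5 is 2.17 Å long (0.29).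

How high is the climb, then? The calculation gives a 22.1 kcal/mol barrier above the complex of the two partners, in electronic energy at B3LYP-D3(BJ)/def2-SVP in the gas phase. Beside it stands a 28.6 kcal/mol barrier above the complex of the two partners, in electronic energy at ωB97M-V/def2-TZVP//B3LYP-D3(BJ)/def2-SVP in the gas phase.

Is this transition state early or late? Early or late is judged here by the bond orders: on average the two forming bonds have come 31% of their way at the transition state (early under 40%, late over 60%), which makes it early; the place on the way, in per cent of the stretch, is a second measure. The path has a single stage.

Where do C7-C1 and O6-C5 stand further along? 99% into the stretch of the path in which the bonds change, the electronic energy at B3LYP-D3(BJ)/def2-SVP in the gas phase stands at 34.5 kcal/mol below the complex of the two partners; C7-C1 is 1.59 Å long (bond order 0.94), O6-C5 is 1.43 Å long (1.05).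

From the point at 99% of that stretch the energy has 21.2 kcal/mol yet to fall to the minimum at the product end of the path. The step closes with a reaction energy of -55.7 kcal/mol between the minima at the two ends of the path, in electronic energy at B3LYP-D3(BJ)/def2-SVP in the gas phase. Oxidised sulfur needs a larger basis than def2-SVP. With the geometries unchanged, a better level, ωB97M-V/def2-TZVP, gives this step a reaction energy of -49.8 kcal/mol.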